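Question: which bonds change in each of the two reactions drawn below, and in which of them does a hydrogen change its place?

The reactions are `C/[N:7]=[C:9](C)\[C:8](N)=[CH:5]\O>>C[N:7]1[C:9](C)=[C:8](N)[CH:5]1O` and `N#C[C@@H:6]([OH:2])[CH:4]=[O:12]>>N#C[C:6](=[O:2])[CH2:4][OH:12]`, called the first reaction and the second reaction in the order of the drawings.

The first reaction starts from one open-chain molecule, `C/[N:7]=[C:9](C)\[C:8](N)=[CH:5]\O`. Its backbone is a run of four atoms, N7, C9, C8 and C5. N7 bears a methyl group and is doubly bonded to C9, which makes an imine unit. C9 bears a methyl group of its own and is singly bonded to C8. C8 bears an amino group and is doubly bonded to C5, and C5 bears one hydrogen and a hydroxyl group. The chain thus has two double bonds with one single bond between them, with nitrogen at one end and the hydroxyl-bearing carbon at the other. Counted off the drawing, the molecule has ten bonds to hydrogen: three in each methyl group, two in the amino group, one on C5 and one in the hydroxyl group.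

The two ends of the chain meet. C5-N7 forms, and it is the one new bond of the drawing. C8-C5 drops to a single bond, C8-C9 rises to a double bond, and C9-N7 drops to a single bond. At the saddle point the reacting atoms form a ring of four atoms. The product `C[N:7]1[C:9](C)=[C:8](N)[CH:5]1O` is a ring of four members. In it N7 is an amine nitrogen with three single bonds, to its methyl group, to C9 and to C5. The double bond lies inside the ring between C9 and C8, and C5 carries its hydrogen, its hydroxyl group, C8 and N7. All ten bonds to hydrogen stand where they stood at the start.

The level is ωB97M-V/def2-TZVP on geometries from B3LYP-D3(BJ)/def2-SVP in the gas phase throughout; each barrier is counted from the minimum at the reactant end of the path. Temperature 298.15 K; zero-point and thermal terms from a frequency calculation at B3LYP-D3(BJ)/def2-SVP. The first reaction's barrier in kcal/mol: electronic energy 46.0; with zero-point energy 45.2; enthalpy 44.6; free energy (harmonic, 1 atm) 46.2; free energy (low modes after Grimme, 1 M) 45.9.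

The second reaction starts from `N#C[C@@H:6]([OH:2])[CH:4]=[O:12]`, likewise one molecule. Its centre is C6, a carbon with four different neighbours: a cyano group, the hydrogen H6, the hydroxyl oxygen O2 and the aldehyde carbon C4. O2 bears H2. C4 bears a hydrogen of its own and is doubly bonded to O12. Counted off the drawing, the molecule has three bonds to hydrogen: one on C6, one on O2 and one on C4.

Two hydrogens move. C6-H6 breaks and C4-H6 forms, which takes H6 from one carbon to its neighbour. O2-H2 breaks and O12-H2 forms, which takes H2 from one oxygen to the other. O2-C6 rises to a double bond and C4-O12 drops to a single bond. At the saddle point the reacting atoms form a ring of six atoms: H2, O2, C6, H6, C4 and O12. That ring is absent from the product, which is an open chain. The product `N#C[C:6](=[O:2])[CH2:4][OH:12]` has a ketone carbon at C6, still joined to the cyano group, and a methylene carbon at C4 that bears the hydroxyl group made of O12 and the former H2. The carbonyl group and the hydroxyl group have swapped carbons, the stereocentre drawn at C6 is gone, and the carbon skeleton is untouched.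

For the second reaction, in kcal/mol: 47.4 in electronic energy, 44.0 with zero-point energy, 43.5 as an enthalpy, 44.5 as a free energy (harmonic, 1 atm), 44.4 as a free energy (low modes after Grimme, 1 M). A move of the standard state from 1 atm to 1 M changes neither free-energy barrier: one species goes in and one saddle point comes out in each reaction. The low modes' treatment after Grimme moves the first reaction's barrier by -0.3 and the second's by -0.1 kcal/mol in the last step, apart from the standard state.

Side by side, the drawings have these things in common: each shows a rearrangement within one molecule, each shifts double bonds along a short chain, and each keeps every atom it started with. They part in much else. The first reaction makes one new bond, breaks nothing and closes a ring that stays in the product. The second makes two bonds and breaks two, and it ends open-chain, the way it began. Both molecules have a multiple bond between carbon and nitrogen: the imine takes part, the cyano group looks on. Both bear a hydroxyl group: in the ring closure it stays on its carbon with its hydrogen, in the double hydrogen shift its hydrogen leaves for another oxygen.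

On the part played by hydrogen, in the second reaction a hydrogen is among the atoms whose bonds form or break, in the first reaction none is; both start from one molecule and end as one. For the ring closure and the double hydrogen shift set against each other, the calculation finds that the second reaction's barrier is the higher by 1.4 kcal/mol in electronic energy and the lower by 1.5 kcal/mol in free energy (low modes after Grimme, 1 M): the two have changed places. Among ring closures of its own kind, the first reaction's zero-point step, -0.8 kcal/mol, lies at the last tenth of the 2,894 reactions from one molecule with no hydrogen among the atoms whose bonds form or break, whose changing bonds close a ring of four: median -1.9, first and last tenth -3.3 and -0.8 kcal/mol. Next to other hydrogen shifts through a ring of six, -3.4 kcal/mol is the second reaction's zero-point step; the 1,084 reactions from one molecule with a hydrogen among the atoms whose bonds form or break, whose changing bonds close a ring of six, have a median of -3.9, with the first tenth at -5.4 and the last at -2.1 kcal/mol: it lies between the two tenths. With both reactions in view, adding zero-point energy moves the second reaction's barrier by -3.4 and the first reaction's by -0.8 kcal/mol: the second reaction's step is the lower by 2.6 kcal/mol. Counted the way the bonds to hydrogen were counted off the drawings, the first reaction has ten modes above 2,500 cm-1 in the reactant and ten at the saddle point; the second has three and one; in both the first count equals the number of bonds to hydrogen atoms. With C6-H6 and O2-H2 the bonds that break in the second reaction, the modes above 2,500 cm-1 move the first reaction's barrier by -0.5 and the second's by -9.4 kcal/mol: the second reaction's part is the lower by 8.9 kcal/mol; all other modes together move the first's by -0.3 and the second's by +6.0 kcal/mol. The zero-point step is the lower where a hydrogen is among the atoms whose bonds form or break, as in 79 of 100 pairs of this kind. The modes above 2,500 cm-1 are the stretches of the bonds to hydrogen; in the second reaction the two bonds to hydrogen that break have no such stretch at the saddle point, and these stretches' zero-point energy comes off the barrier.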